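Student: For `F[C:1]([CH:9]=[CH2:3])=[CH2:8].CSC1=CC(=O)[CH:6]=[CH:7]C1=O>>CSC1=CC(=O)[C@H:6]2[CH2:3][CH:9]=[C:1](F)[CH2:8][C@H:7]2C1=O`, how high is the barrier, and how much does that number depend on the level of theory?

Tutor: Begin with the bonds. Two new bonds have to be made, C3-C6 and C8-C7. C3 and C8 are the two ends of the four-carbon chain of `[CH2:3]=[CH:9][C:1](=[CH2:8])F`. C6 and C7 are neighbours in the ring of `CSC1=CC(=O)[CH:6]=[CH:7]C1=O`, and they carry the ring double bond that has no sulfur on it. C6-C7 drops to a single bond, C3-C9 drops to a single bond, C1-C8 drops to a single bond, and C9-C1 rises to a double bond. The fluorine stays on C1, and C3, C9, C1, C8, C7 and C6 make up a new six-membered ring, fused to the old one at C6-C7.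

As drawn, from left to right, this step is a Diels-Alder reaction.

The saddle point and the minima on both sides were optimised at B3LYP-D3(BJ)/def2-SVP. At the saddle point the reacting atoms form a ring of six atoms, and the shape is exo. Every other level below is a single point on those structures. Two questions are open. How high is the barrier at the level of the geometry? And what number does each other level give?

Here the level is B3LYP-D3(BJ)/def2-SVP in the gas phase, energies are told in electronic energy and a barrier is measured from the separated molecules, save where something else is named. For this step the calculation has a barrier of 11.0 kcal/mol at B3LYP-D3(BJ)/def2-SVP in the gas phase, in electronic energy, above the separated molecules. The whole step comes to a reaction energy of -43.3 kcal/mol at B3LYP-D3(BJ)/def2-SVP in the gas phase, in electronic energy, between the separate, relaxed molecules of the two sides.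

Now take the basis set. The next level keeps the functional of the geometry and uses another basis set. There we find a barrier of 10.3 kcal/mol at B3LYP-D3(BJ)/6-31G(d)//B3LYP-D3(BJ)/def2-SVP in the gas phase, in electronic energy, above the separated molecules. The whole step stands at a reaction energy of -42.3 kcal/mol at B3LYP-D3(BJ)/6-31G(d)//B3LYP-D3(BJ)/def2-SVP in the gas phase, in electronic energy, between the separate, relaxed molecules of the two sides. As a shift, going from B3LYP-D3(BJ)/def2-SVP to B3LYP-D3(BJ)/6-31G(d)//B3LYP-D3(BJ)/def2-SVP, in electronic energy in the gas phase, moves the barrier, counted from the separated molecules, by 0.7 kcal/mol: the two values count as about the same.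

What does a second functional give on that same basis set? Here the barrier entry is a barrier of 13.6 kcal/mol at M06-2X/6-31G(d)//B3LYP-D3(BJ)/def2-SVP in the gas phase, in electronic energy, above the separated molecules. Next to it stands a reaction energy of -48.6 kcal/mol at M06-2X/6-31G(d)//B3LYP-D3(BJ)/def2-SVP in the gas phase, in electronic energy, between the separate, relaxed molecules of the two sides. Going from B3LYP-D3(BJ)/def2-SVP to M06-2X/6-31G(d)//B3LYP-D3(BJ)/def2-SVP, in electronic energy in the gas phase, raises the barrier, counted from the separated molecules, by 2.6 kcal/mol.

Keep that second functional and use another basis set. Next comes a barrier of 16.6 kcal/mol at M06-2X/def2-TZVP//B3LYP-D3(BJ)/def2-SVP in the gas phase, in electronic energy, above the separated molecules, and for the whole step a reaction energy of -42.5 kcal/mol at M06-2X/def2-TZVP//B3LYP-D3(BJ)/def2-SVP in the gas phase, in electronic energy, between the separate, relaxed molecules of the two sides. Going from B3LYP-D3(BJ)/def2-SVP to M06-2X/def2-TZVP//B3LYP-D3(BJ)/def2-SVP, in electronic energy in the gas phase, raises the barrier, counted from the separated molecules, by 5.6 kcal/mol.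

A third functional runs on the basis set of the geometry. It gives a barrier of 8.9 kcal/mol at PBE0-D3(BJ)/def2-SVP//B3LYP-D3(BJ)/def2-SVP in the gas phase, in electronic energy, above the separated molecules, along with a reaction energy of -54.2 kcal/mol at PBE0-D3(BJ)/def2-SVP//B3LYP-D3(BJ)/def2-SVP in the gas phase, in electronic energy, between the separate, relaxed molecules of the two sides. Going from B3LYP-D3(BJ)/def2-SVP to PBE0-D3(BJ)/def2-SVP//B3LYP-D3(BJ)/def2-SVP, in electronic energy in the gas phase, lowers the barrier, counted from the separated molecules, by 2.1 kcal/mol.

One level remains, with a fourth functional. It gives a barrier of 17.2 kcal/mol at ωB97M-V/def2-TZVP//B3LYP-D3(BJ)/def2-SVP in the gas phase, in electronic energy, above the separated molecules, along with a reaction energy of -45.0 kcal/mol at ωB97M-V/def2-TZVP//B3LYP-D3(BJ)/def2-SVP in the gas phase, in electronic energy, between the separate, relaxed molecules of the two sides. Going from B3LYP-D3(BJ)/def2-SVP to ωB97M-V/def2-TZVP//B3LYP-D3(BJ)/def2-SVP, in electronic energy in the gas phase, raises the barrier, counted from the separated molecules, by 6.2 kcal/mol.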